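`O=[C:8]([CH:7]=[N+:1]=[N-:5])[CH2:2]Cc1ccccc1Cl`

I look at the drawn molecule. C7 carries the diazo unit, with N1 bonded to it and N5 at the end. C7 also bears one hydrogen and is bonded to the carbonyl carbon C8. C8 holds its oxygen and C2, a methylene carbon. C2 is bonded to a second methylene carbon. That carbon bears a benzene ring with a chlorine on it. The reaction as drawn is `O=[C:8]([CH:7]=[N+:1]=[N-:5])[CH2:2]Cc1ccccc1Cl>>[N:5]#[N:1].O=[C:8]=[CH:7][CH2:2]Cc1ccccc1Cl`. As drawn, from left to right, this step is a Wolff rearrangement. I read the changes off the two sides. C2-C7 forms. C2-C8 breaks. C7-N1 breaks. C8-C7 rises to a double bond. N1 and N5 leave as dinitrogen.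

What should that cost? The forecaster reasoned that dinitrogen would be an excellent leaving group. The forecaster thought a primary alkyl carbon would be poor at stabilising positive character at the bridging position. It judged that the chlorinated ring would have a small influence on the saddle point. The forecaster reasoned that the new ketene and the strong triple bond should more than repay the lost carbon-nitrogen bond. It guessed one figure for the barrier and one for the reaction energy.

Now I need a common footing: the level is ωB97M-V/def2-TZVP//B3LYP-D3(BJ)/def2-SVP in the gas phase and the energies are given in electronic energy, unless something else is named; a barrier is counted from the reactant at its lowest located minimum. In the calculation the saddle point carries a barrier in electronic energy above the reactant at its lowest located minimum at ωB97M-V/def2-TZVP//B3LYP-D3(BJ)/def2-SVP in the gas phase that comes to 34.8 kcal/mol. For the height of the climb, the blind forecast of 30.0 kcal/mol for the barrier in electronic energy above the reactant at its lowest located minimum at ωB97M-V/def2-TZVP//B3LYP-D3(BJ)/def2-SVP in the gas phase lies 4.8 kcal/mol under the calculated value.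

Now I go through the kinds of energy, one at a time. I start with zero-point energy and write down a barrier in electronic energy with zero-point energy above the reactant at its lowest located minimum at ωB97M-V/def2-TZVP//B3LYP-D3(BJ)/def2-SVP in the gas phase that comes to 31.1 kcal/mol. Enthalpy is next, and I note a barrier in enthalpy above the reactant at its lowest located minimum at ωB97M-V/def2-TZVP//B3LYP-D3(BJ)/def2-SVP in the gas phase that comes to 31.9 kcal/mol. Harmonic free energy comes next, and I take a barrier in free energy (harmonic, 1 atm) above the reactant at its lowest located minimum at ωB97M-V/def2-TZVP//B3LYP-D3(BJ)/def2-SVP in the gas phase that comes to 29.7 kcal/mol.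

The low modes need a word. The treatment after Grimme places each vibration's entropy between that of a harmonic oscillator and that of a free rotor, the softer the vibration the closer to the rotor, while zero-point energy and enthalpy stay harmonic. With that treatment I have a barrier in free energy (low modes after Grimme, 1 atm) above the reactant at its lowest located minimum at ωB97M-V/def2-TZVP//B3LYP-D3(BJ)/def2-SVP in the gas phase that comes to 30.2 kcal/mol.

The standard state comes next. The harmonic treatment then gives a barrier in free energy (harmonic, 1 M) above the reactant at its lowest located minimum at ωB97M-V/def2-TZVP//B3LYP-D3(BJ)/def2-SVP in the gas phase that comes to 29.7 kcal/mol. The Grimme treatment gives a barrier in free energy (low modes after Grimme, 1 M) above the reactant at its lowest located minimum at ωB97M-V/def2-TZVP//B3LYP-D3(BJ)/def2-SVP in the gas phase that comes to 30.2 kcal/mol.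

Now the zero of the count. The minimum at the reactant end of the path is a starting point of its own. From it I read a barrier in electronic energy above the minimum at the reactant end of the path at ωB97M-V/def2-TZVP//B3LYP-D3(BJ)/def2-SVP in the gas phase that comes to 33.7 kcal/mol.

Where does the step lead? I find a -33.2 kcal/mol reaction energy in electronic energy between the minima at the two ends of the path at ωB97M-V/def2-TZVP//B3LYP-D3(BJ)/def2-SVP in the gas phase. I note a -22.8 kcal/mol reaction energy in electronic energy between the minima at the two ends of the path at B3LYP-D3(BJ)/def2-SVP in the gas phase. I take a -31.6 kcal/mol reaction energy in electronic energy between the separate, relaxed molecules of the two sides at ωB97M-V/def2-TZVP//B3LYP-D3(BJ)/def2-SVP in the gas phase. As to the energy balance, the blind forecast of -28.0 kcal/mol for the reaction energy in electronic energy between the separate, relaxed molecules of the two sides at ωB97M-V/def2-TZVP//B3LYP-D3(BJ)/def2-SVP in the gas phase lies 3.6 kcal/mol over the calculated value.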